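Question: for the step `CC[C@H:8]([CH2:5]C1CC1)[N+:9](C)(C)[O-:4]>>CC/[CH:8]=[CH:5]/C1CC1.C[N:9](C)[OH:4]`, what stands on each side, and which bonds between the named atoms are new and which are gone?

On the left, C8 is a stereocentre bearing an ethyl group and the nitrogen N9, and next to it stands C5, a methylene carbon bearing a cyclopropyl group and the hydrogen H5.

The step drawn here, read from left to right, is a Cope elimination.

The single reactant is a tertiary amine oxide, neutral overall, with a formal plus charge on N9 and a formal minus charge on O4. The right side holds two molecules. One is an alkene, a butene with a cyclopropyl group on C5, drawn with that group and the ethyl group on C8 trans across C5-C8. The other is dimethylhydroxylamine, with no formal charge on N9 or O4.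

The H5-O4 bond is new on the product side. The H5-C5 bond and the C8-N9 bond are gone. C5-C8, a single bond on the left, rises to a double bond on the right. N9, O4 and H5 all stand in the second product, and C5 and C8 stand in the first. The stereocentre at C8 is absent on the right, where C5 and C8 are both alkene carbons, each bearing one hydrogen.

Geometries, harmonic frequencies and energies are all computed at B3LYP-D3(BJ)/def2-SVP in the gas phase; in this class one molecule becomes two; both reaction energies are differences between the separate, relaxed molecules of the two sides, product side less reactant side; 298.15 K, every species an ideal gas at 1 atm; the entropy term means minus the temperature times the entropy of the product side less that of the reactant side, so lost entropy shows as a plus.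

For this step the calculation gives a reaction energy of 2.2 kcal/mol in electronic energy and of -15.8 kcal/mol in free energy: its correction is -18.0 kcal/mol.

The entropy term alone comes to -14.9 kcal/mol: two molecules move and turn freely where one did, and what was vibration is now free motion; the remaining -3.1 kcal/mol of the correction comes from zero-point energy and thermal enthalpy.

Over 8,900 computed steps of every class in which one molecule becomes two (up to 27 non-hydrogen atoms), the corrections centre on a median of -15.2 kcal/mol, with four in five between -17.1 kcal/mol and -13.4 kcal/mol; without a class to go by, the rule by the count of molecules gives the estimate: the electronic reaction energy less 15.2 kcal/mol, with a margin of 1.9 kcal/mol. The margin is too narrow for some kinds of splitting, though, which take off about 18 kcal/mol.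

The 86 steps counted for this class have their median correction at -17.2 kcal/mol, and four in five of the corrections lie between -18.5 kcal/mol and -16.3 kcal/mol; the step told here stands inside that range.

Knowing the class sharpens the estimate: take 17.2 kcal/mol off the electronic reaction energy of a further step to reach the one in free energy, margin 1.3 kcal/mol, and at least four in five of the counted corrections lie that near the median; the two margins come from how far the corrections scatter; the error of the level itself is in neither.

On this step, by the count of molecules alone, 2.2 kcal/mol less 15.2 kcal/mol gives -13.0 kcal/mol, which lies 2.8 kcal/mol from the computed -15.8 kcal/mol: outside the count's margin of 1.9 kcal/mol.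

The class's rule yields 2.2 kcal/mol less 17.2 kcal/mol, that is -15.0 kcal/mol, and leaves 0.8 kcal/mol to the computed -15.8 kcal/mol: inside the class's margin of 1.3 kcal/mol; the nearer estimate is the class's.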